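`C[C:2](C)=[N+:8]([O-])[O-].CCC[CH:6]=[O:3]`

Look at the two molecules as drawn, before anything happens. In the first, C2 carries two methyl groups and is double-bonded to N8, and N8 carries two oxygens, each with a formal negative charge, beside its own formal positive charge. What is the net charge, then? One negative charge overall. In the second molecule, C6 carries a hydrogen and a propyl chain and is double-bonded to O3. Here is the reaction: `C[C:2](C)=[N+:8]([O-])[O-].CCC[CH:6]=[O:3]>>CCC[C@@H:6]([C:2](C)(C)[N+:8](=O)[O-])[O-:3]`. As drawn, from left to right, this step is an addition of a nitronate to an aldehyde, the carbon-carbon step of the Henry reaction. Which bonds must change? The new bond C2-C6 forms, C2-N8 drops to a single bond, C6-O3 drops to a single bond, and the bond from N8 to one of its oxygens rises to a double bond. O3 now holds the formal negative charge, and N8 belongs to a nitro group.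

So how high is the barrier of this step? Which number do you quote, when one saddle point can be described by several kinds of energy? And where does the step lead?

Start with the bare number, and note the convention: what follows is electronic energy at ωB97M-V/def2-TZVP on geometries from B3LYP-D3(BJ)/ma-def2-SVP (with p functions on hydrogen) in a conductor-like polarizable continuum model of dimethyl sulfoxide, with each barrier counted from the separated molecules, wherever nothing else is named; the geometries were optimised in that medium too. On that footing, the saddle point stands at a 3.1 kcal/mol barrier at ωB97M-V/def2-TZVP//B3LYP-D3(BJ)/ma-def2-SVP (with p functions on hydrogen) in a conductor-like polarizable continuum model of dimethyl sulfoxide, in electronic energy, above the separated molecules.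

Now take the next term. Zero-point energy is the vibrational energy that a molecule keeps even at the lowest possible temperature, with every vibration in its ground state. With that term included, you read a 5.0 kcal/mol barrier at ωB97M-V/def2-TZVP//B3LYP-D3(BJ)/ma-def2-SVP (with p functions on hydrogen) in a conductor-like polarizable continuum model of dimethyl sulfoxide, in electronic energy with zero-point energy, above the separated molecules. What comes with enthalpy? The calculation has a 4.4 kcal/mol barrier at ωB97M-V/def2-TZVP//B3LYP-D3(BJ)/ma-def2-SVP (with p functions on hydrogen) in a conductor-like polarizable continuum model of dimethyl sulfoxide, in enthalpy, above the separated molecules.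

Then you reach free energy. In its harmonic form, the saddle point stands at a 17.3 kcal/mol barrier at ωB97M-V/def2-TZVP//B3LYP-D3(BJ)/ma-def2-SVP (with p functions on hydrogen) in a conductor-like polarizable continuum model of dimethyl sulfoxide, in free energy (harmonic, 1 atm), above the separated molecules. What about the treatment of the low modes? Here you read an 18.1 kcal/mol barrier at ωB97M-V/def2-TZVP//B3LYP-D3(BJ)/ma-def2-SVP (with p functions on hydrogen) in a conductor-like polarizable continuum model of dimethyl sulfoxide, in free energy (low modes after Grimme, 1 atm), above the separated molecules.

One choice remains, the standard state. Keeping the low modes after Grimme, you find a 16.2 kcal/mol barrier at ωB97M-V/def2-TZVP//B3LYP-D3(BJ)/ma-def2-SVP (with p functions on hydrogen) in a conductor-like polarizable continuum model of dimethyl sulfoxide, in free energy (low modes after Grimme, 1 M), above the separated molecules. With the harmonic treatment, you find a 15.4 kcal/mol barrier at ωB97M-V/def2-TZVP//B3LYP-D3(BJ)/ma-def2-SVP (with p functions on hydrogen) in a conductor-like polarizable continuum model of dimethyl sulfoxide, in free energy (harmonic, 1 M), above the separated molecules.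

Every one of these numbers belongs to one and the same saddle point. When you quote the barrier of this step, name its kind of energy with it.

And where does the step lead? The step has a 2.3 kcal/mol reaction energy at ωB97M-V/def2-TZVP//B3LYP-D3(BJ)/ma-def2-SVP (with p functions on hydrogen) in a conductor-like polarizable continuum model of dimethyl sulfoxide, in electronic energy, between the minima at the two ends of the path. It also has a 5.2 kcal/mol reaction energy at B3LYP-D3(BJ)/ma-def2-SVP (with p functions on hydrogen) in a conductor-like polarizable continuum model of dimethyl sulfoxide, in electronic energy, between the minima at the two ends of the path.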